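Let us look at the board before we touch any number. We draw `FC(F)[C:6]#[N+:1][S-:7]` on the left and `C[C:3](C)=[CH:2]c1ncco1` beside it. The left partner is a chain of three atoms, C6, N1 and S7, with the difluoromethyl group on C6. In the hydrogen member, `[CH:6]#[N+:1][S-:7]` carries a hydrogen on C6 in its place. Across the way we have the double bond between C2 and C3. C2 carries the oxazole ring, and C3 carries two methyl groups. C6-C2 forms and S7-C3 forms, C6-N1 drops to a double bond, and C2-C3 drops to a single bond. So the group we vary sits directly on C6, an atom that gains a bond.

What should that group do to the barrier? The forecaster reasoned that the difluoromethyl group would pull down the empty orbital of the dipole and give some electronic help. It argued that a group on C6 would stabilize the starting dipole and make its bending slightly more costly. It expected repulsion between the difluoromethyl group on C6 and the oxazole ring on C2. The forecaster concluded that these costs would slightly outweigh the electronic help. It guessed that the hydrogen member would have the lower barrier and put a figure on the gap.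

The convention comes first: barriers are counted from the separated molecules; unless something else is named they are given in electronic energy, in the gas phase, at ωB97M-V/def2-TZVP//B3LYP-D3(BJ)/def2-SVP. The blind forecast that the hydrogen member would have the lower barrier does not hold: the barrier in electronic energy above the separated molecules at ωB97M-V/def2-TZVP//B3LYP-D3(BJ)/def2-SVP in the gas phase for the difluoromethyl member, 7.6 kcal/mol, is lower than that for the hydrogen member, 11.1 kcal/mol. On the gap itself, the blind forecast of 1.5 kcal/mol for the gap by which the hydrogen member would lie below the other, both barriers taken in electronic energy above the separated molecules at ωB97M-V/def2-TZVP//B3LYP-D3(BJ)/def2-SVP in the gas phase, came out 5.0 kcal/mol too large. On the board, the barrier in electronic energy above the separated molecules at ωB97M-V/def2-TZVP//B3LYP-D3(BJ)/def2-SVP in the gas phase of the difluoromethyl member lies 3.5 kcal/mol below that of the hydrogen member.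

Now we move to the saddle points and take the bonds one at a time. The bond orders are of Wiberg's kind, in the IAO basis and the charges are IAO charges, at B3LYP-D3(BJ)/def2-SVP. The transition state is early in both members. The group stands on C6. The bond to ask about next is C6-C2, and then S7-C3. How do the two compare within the hydrogen member? C6-C2 and S7-C3 are about equally far along at the transition state of the hydrogen member. Across the pair, the two members are about the same in the share of its change in bond order that C6-C2 has made, the share of its change in bond order that S7-C3 has made, the charge on S7, the charge on C2 and the charge on C3, all at the transition state.

We stay on C6, the atom that carries the group. There, the charge on C6 at the transition state of the difluoromethyl member, 0.08 e, is more positive than that at the transition state of the hydrogen member, -0.03 e.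

Where does each step end once the ring has closed? We write down the two reaction energies: the reaction energy in electronic energy between the separate, relaxed molecules of the two sides at ωB97M-V/def2-TZVP//B3LYP-D3(BJ)/def2-SVP in the gas phase for the difluoromethyl member, -55.8 kcal/mol, is lower than that for the hydrogen member, -49.1 kcal/mol.

We finish with the energies from the method that gave the geometries, where the barrier in electronic energy above the separated molecules at B3LYP-D3(BJ)/def2-SVP in the gas phase for the difluoromethyl member, 3.3 kcal/mol, is lower than that for the hydrogen member, 7.1 kcal/mol.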